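`C[C:2]#[N+:8][O-:3].CO[C:7]1=[CH:9]CCC1=O`

Let us start where the forecaster starts, with nothing but the two drawings on the board. The forecaster thought at once of a cycloaddition in which both new bonds would grow in a single event, though it expected them to grow at unequal pace.

Here is what we can read off the structures ourselves. One molecule is a linear three-atom unit, C2, N8 and O3, with a methyl group on C2, a formal positive charge on N8 and a formal negative charge on O3. The other is a five-membered carbon ring with a ketone, and next to that ketone sits C7, which bears a methoxy group and is doubly bonded to C9. C9 carries a hydrogen. In the product C2-C9 forms and O3-C7 forms, so a new ring closes onto the old one. To fix names, partner A is `C[C:2]#[N+:8][O-:3]`, which bears C2, O3 and N8, and partner B is `CO[C:7]1=[CH:9]CCC1=O`, which bears C7 and C9.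

Now the reasoning behind the guesses. The forecaster reasoned that C9 would be the open and electrophilic end of the double bond, and it mistook C2 for the nucleophilic end of the three-atom unit, though that end is in fact the oxygen, O3. On that premise it expected C2 to reach for C9 with some eagerness. The forecaster argued, from the same mistake, that O3 would be the reluctant nucleophile, and it added that C7 would be the harder carbon to approach with its methoxy group and the neighbouring ketone. The carbon-carbon contact should therefore be the tighter of the two at the saddle point, and the carbon-oxygen contact should stay distinctly longer. On the energy, the forecaster judged that additions of this kind would be fast by nature. It expected the ketone-bearing alkene to help through the interaction of the filled frontier orbital of the three-atom unit with the empty one of the alkene. It thought that the substitution at C7 and the methyl group on C2 would push the other way. With both new bonds still long, the forecaster pictured a saddle point that would lie close to the separated molecules.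

We turn to the calculation, geometry before energy. For the carbon-carbon contact the optimised saddle point shows C2-C9 measuring 2.16 Å at the transition state, and the forecast of 2.18 Å for C2-C9 is 0.02 Å longer than the calculated value and counts as a hit. The other contact comes out as O3-C7 measuring 2.56 Å. The forecast of 2.48 Å for O3-C7 is 0.08 Å shorter than the calculated value and counts as a hit. At the far end we find C2-C9 measuring 1.51 Å at the product end of the path and O3-C7 measuring 1.45 Å.

How far along are the bonds themselves? A word on bookkeeping: the charges are IAO charges and the bond orders are of Wiberg's kind, in the IAO basis, at B3LYP-D3(BJ)/def2-SVP. By that count, C2-C9 has covered 31% of the way to its product bond order at the transition state, while O3-C7 has covered 13% of the way to its product bond order. Within the reacting five-atom ring we also see a bond order of 1.46 for C9-C7 and a bond order of 2.11 for C2-N8. Across the pair, the two forming bonds have made 22% of their change in bond order on average. On the position of the saddle point, the blind forecast that the transition state would be early holds: the saddle point is early.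

What does bringing the two molecules into that shape cost? Our convention for energies: unless something else is named, an energy here is an electronic energy at ωB97M-V/def2-TZVP on geometries from B3LYP-D3(BJ)/def2-SVP in the gas phase, and a barrier is counted from the separated molecules. Splitting the climb into its parts, the electronic distortion energy of partner A at B3LYP-D3(BJ)/def2-SVP in the gas phase, 16.9 kcal/mol, is larger than that of partner B, 5.1 kcal/mol. Set against that stands an electronic interaction energy of -16.5 kcal/mol between the two distorted partners at the transition state at B3LYP-D3(BJ)/def2-SVP in the gas phase. The geometry level itself yields a barrier of 5.4 kcal/mol in electronic energy above the separated molecules at B3LYP-D3(BJ)/def2-SVP in the gas phase. The whole reaction ends with a -45.8 kcal/mol reaction energy in electronic energy between the separate, relaxed molecules of the two sides at ωB97M-V/def2-TZVP//B3LYP-D3(BJ)/def2-SVP in the gas phase. The climb we really want is a barrier of 12.4 kcal/mol in electronic energy above the separated molecules at ωB97M-V/def2-TZVP//B3LYP-D3(BJ)/def2-SVP in the gas phase. As to that height, the blind forecast of 13.0 kcal/mol for the barrier in electronic energy above the separated molecules at ωB97M-V/def2-TZVP//B3LYP-D3(BJ)/def2-SVP in the gas phase lies 0.6 kcal/mol over the calculated value and counts as a hit.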